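The bonds to be made in `CO[c:2]1o[cH:4][cH:1][cH:5]1.Clc1cccc(C[CH:8]=[O:9])c1>>CO[C@:2]12O[C@H:4]([CH:1]=[CH:5]1)[O:9][C@@H:8]2Cc1cccc(Cl)c1` are C2-C8 and C4-O9. C2 is the ring carbon that carries the methoxy group, C8 is the aldehyde carbon and O9 is the aldehyde oxygen. C8-O9, C2-C5 and C1-C4 each drop to a single bond, and C5-C1 rises to a double bond. At the transition state the reacting atoms form a ring of six atoms, and its shape is endo. The step drawn here, read from left to right, is a hetero-Diels-Alder reaction of a diene with a heterodienophile.

What is the barrier of this step? Which kind of energy is quoted, and from which zero is it counted? These questions need a convention before they can have a number. Unless something else is named, barriers are counted from the separated molecules and given in electronic energy, in the gas phase, at ωB97M-V/def2-TZVP//B3LYP-D3(BJ)/def2-SVP.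

How high, then, is the saddle point? On the way to the product, the two molecules meet a barrier of 23.5 kcal/mol at ωB97M-V/def2-TZVP//B3LYP-D3(BJ)/def2-SVP in the gas phase, in electronic energy, above the separated molecules.

What happens to this figure as the kind of energy changes? Zero-point energy is the vibrational energy that a molecule keeps even in its lowest vibrational state. With that term the step has a barrier of 25.0 kcal/mol at ωB97M-V/def2-TZVP//B3LYP-D3(BJ)/def2-SVP in the gas phase, in electronic energy with zero-point energy, above the separated molecules. Enthalpy gives a barrier of 24.1 kcal/mol at ωB97M-V/def2-TZVP//B3LYP-D3(BJ)/def2-SVP in the gas phase, in enthalpy, above the separated molecules. Free energy comes out as a barrier of 39.3 kcal/mol at ωB97M-V/def2-TZVP//B3LYP-D3(BJ)/def2-SVP in the gas phase, in free energy (harmonic, 1 atm), above the separated molecules. The Grimme treatment of the low modes gives a barrier of 39.8 kcal/mol at ωB97M-V/def2-TZVP//B3LYP-D3(BJ)/def2-SVP in the gas phase, in free energy (low modes after Grimme, 1 atm), above the separated molecules. In the other standard state the harmonic treatment gives a barrier of 37.4 kcal/mol at ωB97M-V/def2-TZVP//B3LYP-D3(BJ)/def2-SVP in the gas phase, in free energy (harmonic, 1 M), above the separated molecules, and the Grimme treatment gives a barrier of 37.9 kcal/mol at ωB97M-V/def2-TZVP//B3LYP-D3(BJ)/def2-SVP in the gas phase, in free energy (low modes after Grimme, 1 M), above the separated molecules.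

Does the count have to start from the separated molecules? A second zero gives the step a barrier of 30.6 kcal/mol at ωB97M-V/def2-TZVP//B3LYP-D3(BJ)/def2-SVP in the gas phase, in electronic energy, above the complex of the two partners.

How far apart do the two zeros lie? Counted from the complex of the two partners the barrier in electronic energy at B3LYP-D3(BJ)/def2-SVP in the gas phase is 9.5 kcal/mol higher than counted from the separated molecules. One caution: in a basis of this size each partner borrows the other's basis functions once the two are close, which lowers the complex and the transition state by a few kcal/mol against the separated molecules (basis-set superposition).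

Where does the step lead once the saddle point is passed? The step has an 11.4 kcal/mol reaction energy at B3LYP-D3(BJ)/def2-SVP in the gas phase, in electronic energy, between the minima at the two ends of the path. The path has a 4.9 kcal/mol reaction energy at ωB97M-V/def2-TZVP//B3LYP-D3(BJ)/def2-SVP in the gas phase, in electronic energy, between the minima at the two ends of the path.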